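`CC(C)O[CH2:5]/[CH:1]=[CH:3]\[CH:11]=[CH:10]/[CH:4]=[CH2:6]`

C5 is a saturated carbon that carries the isopropoxy oxygen and H5. Its neighbour C1 opens a chain of three double bonds, drawn at C1-C3, C11-C10 and C4-C6, and C6 is the methylene end of that chain. The step as drawn: `CC(C)O[CH2:5]/[CH:1]=[CH:3]\[CH:11]=[CH:10]/[CH:4]=[CH2:6]>>CC(C)O/[CH:5]=[CH:1]/[CH:3]=[CH:11]\[CH:10]=[CH:4]/[CH3:6]`. H5-C5 breaks and H5-C6 forms. C5-C1, C3-C11 and C10-C4 rise to double bonds, and C1-C3, C11-C10 and C4-C6 drop to single bonds. The methylene end becomes a methyl group, and the oxygen ends up on a double bond.

The step drawn here, read from left to right, is a [1,7]-sigmatropic hydrogen shift.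

The forecaster reasoned that no bond should fully break before the new one forms. The forecaster expected the isopropoxy group on C5 to help. The forecaster reasoned that C5 should become electron-deficient as H5 leaves and that the oxygen lone pair should donate into it. The forecaster concluded that the barrier should sit a little below that of a bare triene. The forecaster reasoned that the oxygen on a double bond and the more substituted double bonds should make the product the more stable side. The forecaster concluded that the step should be downhill but not dramatically, since the reactant would already have a conjugated triene.

Now the height of the climb. Energies are given in electronic energy at ωB97M-V/def2-TZVP//B3LYP-D3(BJ)/def2-SVP in the gas phase, unless something else is named, and a barrier is counted from the reactant at its lowest located minimum. The calculation finds a barrier in electronic energy above the reactant at its lowest located minimum at ωB97M-V/def2-TZVP//B3LYP-D3(BJ)/def2-SVP in the gas phase that comes to 26.1 kcal/mol. The blind forecast of 21.0 kcal/mol for the barrier in electronic energy above the reactant at its lowest located minimum at ωB97M-V/def2-TZVP//B3LYP-D3(BJ)/def2-SVP in the gas phase was 5.1 kcal/mol too low.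

Next, the kinds of energy. Zero-point energy is the next kind, giving a barrier in electronic energy with zero-point energy above the reactant at its lowest located minimum at ωB97M-V/def2-TZVP//B3LYP-D3(BJ)/def2-SVP in the gas phase that comes to 23.5 kcal/mol. Enthalpy comes after that, with a barrier in enthalpy above the reactant at its lowest located minimum at ωB97M-V/def2-TZVP//B3LYP-D3(BJ)/def2-SVP in the gas phase that comes to 22.6 kcal/mol. Harmonic free energy brings a barrier in free energy (harmonic, 1 atm) above the reactant at its lowest located minimum at ωB97M-V/def2-TZVP//B3LYP-D3(BJ)/def2-SVP in the gas phase that comes to 26.2 kcal/mol.

The low-mode treatment after Grimme places each vibration's entropy between that of a harmonic oscillator and that of a free rotor, the softer the vibration the closer to the rotor, while zero-point energy and enthalpy stay harmonic. With those low modes the step has a barrier in free energy (low modes after Grimme, 1 atm) above the reactant at its lowest located minimum at ωB97M-V/def2-TZVP//B3LYP-D3(BJ)/def2-SVP in the gas phase that comes to 25.2 kcal/mol.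

The standard state is the last thing to vary. Harmonic modes there give a barrier in free energy (harmonic, 1 M) above the reactant at its lowest located minimum at ωB97M-V/def2-TZVP//B3LYP-D3(BJ)/def2-SVP in the gas phase that comes to 26.2 kcal/mol. Grimme's low modes there give a barrier in free energy (low modes after Grimme, 1 M) above the reactant at its lowest located minimum at ωB97M-V/def2-TZVP//B3LYP-D3(BJ)/def2-SVP in the gas phase that comes to 25.2 kcal/mol.

Where does the count start? The minimum at the reactant end of the path is a starting point of its own, and counting from it yields a barrier in electronic energy above the minimum at the reactant end of the path at ωB97M-V/def2-TZVP//B3LYP-D3(BJ)/def2-SVP in the gas phase that comes to 19.1 kcal/mol.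

Now where the step leads. The path ends with a reaction energy in electronic energy between the minima at the two ends of the path at ωB97M-V/def2-TZVP//B3LYP-D3(BJ)/def2-SVP in the gas phase that comes to -8.1 kcal/mol. The geometry method has a reaction energy in electronic energy between the minima at the two ends of the path at B3LYP-D3(BJ)/def2-SVP in the gas phase that comes to -9.5 kcal/mol. The relaxed molecules show a reaction energy in electronic energy between the separate, relaxed molecules of the two sides at ωB97M-V/def2-TZVP//B3LYP-D3(BJ)/def2-SVP in the gas phase that comes to -7.7 kcal/mol. The blind forecast of -7.0 kcal/mol for the reaction energy in electronic energy between the separate, relaxed molecules of the two sides at ωB97M-V/def2-TZVP//B3LYP-D3(BJ)/def2-SVP in the gas phase was 0.7 kcal/mol too high, which counts as a hit.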